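`C[n:1]1c[cH:8][cH:5][c:2]1O`

Question: what does replacing the hydrogen on N1 by a methyl group do to the barrier of this hydrogen shift, and what goes with the change?

Both reactions keep the five-membered ring, the hydroxyl group on C2 and the same event. H8 leaves C8 and moves to the neighbouring carbon C5. In the drawn structures C8-H8 breaks and C5-H8 forms, and C5, H8 and C8 make up a ring of three atoms at the transition state. The product carries a formal negative charge on C8 and a formal positive charge on C2. The methyl member is `C[n:1]1c[cH:8][cH:5][c:2]1O>>C[N:1]1C=[C-:8][CH2:5][C+:2]1O` and the hydrogen member is `O[c:2]1[cH:5][cH:8]c[nH:1]1>>O[C+:2]1[CH2:5][C-:8]=C[NH:1]1`.

The varied group sits on N1. N1 is bonded to C2, C2 is bonded to C5, and N1 itself takes part in neither the forming nor the breaking bond. How high is each barrier? Where does H8 stand between its two carbons at the top? Where does each step end?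

On the energies, unless something else is named, an energy here is an electronic energy at ωB97M-V/def2-TZVP on geometries from B3LYP-D3(BJ)/def2-SVP in the gas phase, and a barrier is counted from the minimum at the reactant end of the path. At this level of theory going from the hydrogen member to the methyl member lowers the barrier by 1.7 kcal/mol, from 81.9 kcal/mol to 80.2 kcal/mol.

Now the transition states. C5 stands closer to the changed position than C8 does along the ring through C2, and C5-H8 is asked about at the start. On the wording, by bond order is meant the Wiberg bond order in the IAO basis, at B3LYP-D3(BJ)/def2-SVP. For the methyl member the calculation gives that C5-H8 has made 59% of its change in bond order at the transition state of the methyl member, and for the hydrogen member that C5-H8 has made 60% of its change in bond order at the transition state of the hydrogen member. Then comes C8-H8, the bond that breaks: the calculation gives that C8-H8 has made 66% of its change in bond order at the transition state of the methyl member, and that C8-H8 has made 66% of its change in bond order at the transition state of the hydrogen member. As for the distances in the methyl member, the calculation finds that C8-H8 at the transition state of the methyl member, 1.40 Å, is longer than C5-H8, 1.22 Å. Setting the pair side by side at this level, the two members are about the same in the C5-H8 distance, the C8-H8 distance, the share of its change in bond order that C5-H8 has made and the share of its change in bond order that C8-H8 has made, all at the transition state. On the position along the path, the calculation gives that the transition state is late in both members.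

Where does each step end? The calculation gives that the reaction energy in electronic energy between the minima at the two ends of the path at ωB97M-V/def2-TZVP//B3LYP-D3(BJ)/def2-SVP in the gas phase for the methyl member, 66.2 kcal/mol, is lower than that for the hydrogen member, 68.9 kcal/mol. Does the reaction energy go along with the barrier here?

In this pair the lower barrier at ωB97M-V/def2-TZVP goes with the lower reaction energy between the minima at the two ends of the path.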